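`[CH:9]#[N+:7][CH2-:5].c1ccc(CC[C:8]#[CH:6])cc1>>c1ccc(CC[C:8]2=[CH:6][CH2:5][N:7]=[CH:9]2)cc1`

`[CH:9]#[N+:7][CH2-:5].CCCC[C:8]#[CH:6]>>CCCC[C:8]1=[CH:6][CH2:5][N:7]=[CH:9]1`

Read from left to right, both reactions drawn here are of one class: each is a 1,3-dipolar cycloaddition of a nitrile ylide to an alkyne.

One change separates the two drawings: the methylene carbon bonded to C8 carries a benzyl group in the benzyl member and a propyl group in the propyl member. That group sits further off: it is on no reacting atom but on an atom next to one, with that one methylene carbon between it and C8. The rest of the drawing is shared. The nitrile ylide is an open three-atom chain: C9, bearing one hydrogen, is triple-bonded to N7, which has the formal positive charge, and N7 is bonded to C5, a methylene end with the formal negative charge. The partner is a terminal alkyne: C6 is the end carbon with its hydrogen, and C8 is the inner carbon with the chain. In both members, two bonds form, C9-C8 and C5-C6, and no bond is drawn as breaking. The triple bond C8-C6 is drawn as a double bond in the product. Each product is a five-membered ring of C5, C6, C8, C9 and N7, with a double bond from N7 to C9, C5 as a ring methylene, and the chain still on C8.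

The kind of energy and the medium stay the same throughout: electronic energy, in the gas phase; two barriers that lie 1.0 kcal/mol or less apart count as too close to call; one set of geometries, from B3LYP-D3(BJ)/def2-SVP, serves both levels; for either member a barrier is the height above the separated molecules.

The barriers at B3LYP-D3(BJ)/def2-SVP are 5.4 kcal/mol for the benzyl member and 7.6 kcal/mol for the propyl member, a gap of 2.2 kcal/mol with the benzyl member as the lower.

At B3LYP-D3(BJ)/def2-TZVP one finds a barrier of 7.3 kcal/mol for the benzyl member and of 9.0 kcal/mol for the propyl member; between the two lies a gap of 1.7 kcal/mol, the benzyl member being the lower.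

Between B3LYP-D3(BJ)/def2-SVP and B3LYP-D3(BJ)/def2-TZVP the two barriers move by +1.9 kcal/mol (the benzyl member) and +1.4 kcal/mol (the propyl member): the gap (the propyl member's barrier less the benzyl member's) goes from +2.2 kcal/mol to +1.7 kcal/mol and so moves by 0.5 kcal/mol.

Over 164 counted pairs, made of 191 reactions of this class, the median size of a barrier's move is 1.6 kcal/mol, that of a gap's move 0.2 kcal/mol; 0.6 kcal/mol or less is the move of eight gaps in ten; of the 113 pairs whose gap is called at B3LYP-D3(BJ)/def2-SVP, the order at B3LYP-D3(BJ)/def2-TZVP is the same in 101, the reverse in none and too close to call in 12; this pair is among those counted.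

With a further pair of the class in view, carry the gap over from B3LYP-D3(BJ)/def2-SVP to B3LYP-D3(BJ)/def2-TZVP unchanged and allow 0.6 kcal/mol, which covers eight cases of ten; a single barrier is another matter: its median move, 1.6 kcal/mol, is at least twice the gap's, 0.2 kcal/mol; how true either level is lies outside these numbers.

The gap of this pair moves by 0.5 kcal/mol, which lies within the 0.6 kcal/mol that covers eight cases of ten; the pair's order holds: the benzyl member has the lower barrier at B3LYP-D3(BJ)/def2-SVP and at B3LYP-D3(BJ)/def2-TZVP.

How often such an estimate holds was counted on some computed cases of the class; for further cases it may hold less often.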